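Question: for the rearrangement `C[C:9](=[CH2:6])[O:2][CH2:1]/[CH:7]=[CH:5]/C1CC1>>C[C:9]([CH2:6][C@@H:5](C1CC1)[CH:7]=[CH2:1])=[O:2]`, how does the computed barrier differ among the levels applied to one set of optimised structures?

Answer. Start with the reactant `[CH2:6]=[C:9](C)[O:2][CH2:1]/[CH:7]=[CH:5]/C1CC1` as drawn. O2 links two pieces of the molecule. On one side stands C9, which carries a methyl group and a double bond to the methylene end C6. On the other side stands the methylene C1, joined to C7, and C7 is doubly bonded to C5, which bears a cyclopropyl ring. The chain from C6 through C9, O2, C1 and C7 to C5 places the two ends within reach of each other. In the product `[CH2:1]=[CH:7][C@@H:5]([CH2:6][C:9](C)=[O:2])C1CC1`, C6-C5 forms and O2-C1 breaks. C9-O2 rises to a double bond, giving the ketone, and C1-C7 rises to a double bond, giving the vinyl group. C6-C9 drops to a single bond, and C7-C5 drops to a single bond. C5 ends as a stereocentre holding the cyclopropyl ring, the vinyl group and the chain to the ketone. At the saddle point the reacting atoms form a ring of six atoms in a boat shape. The saddle point and the minima on both sides were optimised at B3LYP-D3(BJ)/def2-SVP in the gas phase; each of the other levels is a single point on those structures.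

What is open? How high is the barrier at the level of the geometry? What does going to each of the other two levels do to it?

One convention comes before any energy: unless something else is named, an energy here is an electronic energy at B3LYP-D3(BJ)/def2-SVP in the gas phase, and a barrier is counted from the reactant at its lowest located minimum.

The shifts are told first, taking the level with the same functional name and then the other one. In the calculation, set against B3LYP-D3(BJ)/def2-SVP, B3LYP/6-31G(d)//B3LYP-D3(BJ)/def2-SVP raises the barrier, counted from the reactant at its lowest located minimum, by 3.5 kcal/mol, both in electronic energy in the gas phase (this shift includes the effect of dropping the dispersion correction). For the remaining level, set against B3LYP-D3(BJ)/def2-SVP, PBE0-D3(BJ)/def2-SVP//B3LYP-D3(BJ)/def2-SVP raises the barrier, counted from the reactant at its lowest located minimum, by 3.6 kcal/mol, both in electronic energy in the gas phase.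

Now the barriers themselves, in that order of levels. The optimised structures give a 29.1 kcal/mol barrier in electronic energy above the reactant at its lowest located minimum at B3LYP-D3(BJ)/def2-SVP in the gas phase. The single points on them yield a 32.6 kcal/mol barrier in electronic energy above the reactant at its lowest located minimum at B3LYP/6-31G(d)//B3LYP-D3(BJ)/def2-SVP in the gas phase. The third value is a 32.7 kcal/mol barrier in electronic energy above the reactant at its lowest located minimum at PBE0-D3(BJ)/def2-SVP//B3LYP-D3(BJ)/def2-SVP in the gas phase.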